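How much does the barrier of this step change from one kind of calculation to another, and what do I allow for on the next step of its kind?

Let us begin with the reaction as drawn, `CN[CH:6]=[O:7].C[C:5](=O)[CH:8](C)[CH3:1]>>C[CH:8]=[CH2:1].CN[CH:6]([OH:7])[C:5](C)=O`. Two molecules meet here: a formamide with a methyl group on nitrogen, `CN[CH:6]=[O:7]`, and a ketone with an isopropyl group on its carbonyl carbon, `C[C:5](=O)[CH:8](C)[CH3:1]`. In the formamide, the carbonyl carbon C6 carries a hydrogen and a methylamino group, and O7 is its carbonyl oxygen. In the ketone, the carbonyl carbon C5 carries a methyl group and is joined to C8. C8 bears a hydrogen, a methyl group and a second methyl carbon, C1, and H1 is one of the three hydrogens on C1.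

This step is classed by the bonds that change in it: a carbon-carbon bond forms, a hydrogen-oxygen bond forms, a carbon-carbon bond breaks, a carbon-hydrogen bond breaks, a carbon-carbon single bond becomes a double bond and a carbon-oxygen double bond becomes a single bond; the other members are steps that start from two molecules, taken from a public data set and computed anew, that share this pattern. Of a structure only the changing bonds, and which of them have an atom in common, decide on membership; 10 non-hydrogen atoms is the largest member's size.

Now take the named atoms one bond at a time. C8-C5 breaks and C5-C6 forms: C5 passes, with its methyl group and its oxygen, from C8 to C6. C6-O7 drops to a single bond. C1-H1 breaks and H1-O7 forms: H1 passes from C1 to O7. C8-C1 rises to a double bond. At the saddle point the reacting atoms C5, C6, O7, H1, C1 and C8 form a ring of six atoms. The products are propene, `[CH2:1]=[CH:8]C`, with its new double bond between C8 and C1, and `CN[CH:6]([OH:7])[C:5](C)=O`, in which C6 now bears a hydroxyl group, an acetyl group, the methylamino group and a hydrogen.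

Gas phase, electronic energies, barriers from the separated molecules; the geometries come from B3LYP-D3(BJ)/def2-SVP. +9.7 kcal/mol: by so much this step's barrier moves from B3LYP-D3(BJ)/def2-SVP, 79.9 kcal/mol, to ωB97M-V/def2-TZVP, 89.6 kcal/mol. Of its class 48 steps are computed alike: for them that move has a median of +9.4 kcal/mol, and eight of ten lie between +6.9 kcal/mol and +11.7 kcal/mol: this step lies inside that span. Take the barrier at B3LYP-D3(BJ)/def2-SVP of a next step computed alike and add the median of its class; the barrier at ωB97M-V/def2-TZVP should lie within 2.5 kcal/mol of that: the sum lay that near in eight of ten or more of the steps counted. For this step the sum of 79.9 kcal/mol and the median is 89.3 kcal/mol; the barrier at ωB97M-V/def2-TZVP is 89.6 kcal/mol, 0.3 kcal/mol away, within the allowance; without the median the distance is 9.7 kcal/mol. This step is one of the 48 steps counted.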